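On the left of the drawing stands one molecule, `C[c:3]1[n:2][n:9](-c2ccncc2)[c:6](=O)[o:5]1`, with a methyl group on C3, a pyridine ring on N9 and a carbonyl oxygen on C6. On the right stand two molecules, `C[C:3]#[N+:2][N-:9]c1ccncc1` and `O=[C:6]=[O:5]`. As drawn, from left to right, this step is a loss of carbon dioxide from a 1,3,4-oxadiazol-2(3H)-one to a nitrile imine.

The starting material is built on a five-membered ring of two carbons, two nitrogens and one oxygen. C3 has N2 and O5 as its ring neighbours, and C6 has N9 and O5. The pyridine ring is joined to N9 through the carbon opposite its own nitrogen. Two ring bonds break: C3-O5 and N9-C6. Cutting those two splits the ring into two parts. C6 leaves with O5 and its carbonyl oxygen as carbon dioxide, and C3, N2 and N9 make up the open chain of the nitrile imine, with the methyl group at one end and the pyridine ring at the other. Every bond on the right joins atoms that were already bonded on the left. C6-O5 rises to a double bond, and C6 now has a double bond to each of its two oxygens. C3-N2, a double bond in the ring, is drawn as a triple bond in the chain. The chain carries a formal plus charge on N2 and a formal minus charge on N9, and the starting ring carries no formal charges.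

The energies are electronic, in the gas phase; the two levels differ in how the energy is computed, not in the structures: the geometries are those of B3LYP-D3(BJ)/def2-SVP; each reaction energy is taken between the separate, relaxed molecules of the two sides. From B3LYP-D3(BJ)/def2-SVP to ωB97M-V/def2-TZVP this step's reaction energy goes from 43.5 kcal/mol to 47.6 kcal/mol; that is a shift of +4.1 kcal/mol. Among the 111 steps counted for this class, the median shift is +4.0 kcal/mol, with eight of ten between +3.3 kcal/mol and +4.9 kcal/mol; this step is among those counted and lies inside that span. For a further step of this class, add 4.0 kcal/mol to its reaction energy at B3LYP-D3(BJ)/def2-SVP to estimate the one at ωB97M-V/def2-TZVP; 0.9 kcal/mol is the margin (how far that span reaches from its median); it is the shift's spread that the margin measures: how near either level comes to the true value is another matter. Applied to this step, the rule turns 43.5 kcal/mol into 47.5 kcal/mol (plus 4.0 kcal/mol); the value computed at ωB97M-V/def2-TZVP is 47.6 kcal/mol; the two values lie 0.1 kcal/mol apart, inside the margin.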